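I start with the drawing. `C=C/[CH:9]=[N+:4](/C)[CH2-:5].c1cncc([C:2]#[CH:7])c1>>C=C[C@@H:9]1[N:4](C)[CH2:5][CH:7]=[C:2]1c1cccnc1` is the 3-pyridyl case. `C=C/[CH:9]=[N+:4](/C)[CH2-:5].CO[C:2]#[CH:7]>>C=C[C@@H:9]1[N:4](C)[CH2:5][CH:7]=[C:2]1OC` is the methoxy case. Both start from `C=C/[CH:9]=[N+:4](/C)[CH2-:5]`. I read its atoms. C9 carries the vinyl group and is bonded to N4. N4 carries a methyl group and the formal positive charge. C5 is the methylene end, with the formal negative charge. The other partner is a terminal alkyne, with C7 as its hydrogen-bearing end and C2 as the end with the group. Two bonds form: C9-C2 and C5-C7. The new ring holds five atoms: C9, N4, C5, C7 and C2. One thing differs. On C2 sits either the 3-pyridyl ring or the methoxy group, bound through its oxygen. I fix the position: the change stands on an atom that gains a bond.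

What would one expect from the structures alone? The forecaster reasoned that this electron-rich dipole would react best with an electron-poor alkyne. It argued that the 3-pyridyl ring would pull on the alkyne and bring down its empty orbital. It reasoned that the methoxy group would donate and push that orbital up. The forecaster concluded that the 3-pyridyl alkyne would have the clearly lower barrier, with a clear gap to the methoxy alkyne.

Energies now. Unless something else is named, barriers are counted from the separated molecules and given in electronic energy, in the gas phase, at ωB97M-V/def2-TZVP//B3LYP-D3(BJ)/def2-SVP. The blind forecast that the 3-pyridyl member would have the lower barrier holds: the barrier in electronic energy above the separated molecules at ωB97M-V/def2-TZVP//B3LYP-D3(BJ)/def2-SVP in the gas phase for the 3-pyridyl member, -1.5 kcal/mol, is lower than that for the methoxy member, 1.0 kcal/mol.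

The gap is next. The barrier in electronic energy above the separated molecules at ωB97M-V/def2-TZVP//B3LYP-D3(BJ)/def2-SVP in the gas phase of the 3-pyridyl member lies 2.5 kcal/mol below that of the methoxy member. The blind forecast of 5.0 kcal/mol for the gap by which the 3-pyridyl member would lie below the other, both barriers taken in electronic energy above the separated molecules at ωB97M-V/def2-TZVP//B3LYP-D3(BJ)/def2-SVP in the gas phase, came out 2.5 kcal/mol too large.

I turn to each transition state, one bond at a time. By bond order is meant the Wiberg bond order in the IAO basis, by charge the IAO charge, at B3LYP-D3(BJ)/def2-SVP. The group sits on C2. The bond to ask about is C9-C2. The share of its change in bond order that C9-C2 has made at the transition state of the methoxy member, 18%, is larger than that at the transition state of the 3-pyridyl member, 8%. Now C5-C7 and the two dipole ends, C9 and C5. The two members are about the same in the share of its change in bond order that C5-C7 has made, the charge on C9 and the charge on C5, all at the transition state. Within the methoxy member, C5-C7 and C9-C2 are about equally far along at the transition state of the methoxy member. For the pair, the transition state is early in both members.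

Where does the step end? I look at the two ring products. The reaction energy in electronic energy between the separate, relaxed molecules of the two sides at ωB97M-V/def2-TZVP//B3LYP-D3(BJ)/def2-SVP in the gas phase for the methoxy member, -92.5 kcal/mol, is lower than that for the 3-pyridyl member, -82.7 kcal/mol.

Now a second pair of barriers. The barrier in electronic energy above the separated molecules at B3LYP-D3(BJ)/def2-SVP in the gas phase for the 3-pyridyl member, -6.4 kcal/mol, is lower than that for the methoxy member, -0.1 kcal/mol.

I go back to the transition states and the two alkyne carbons. I take C2, the carbon that bears the group. The charge on C2 at the transition state of the methoxy member, 0.12 e, is more positive than that at the transition state of the 3-pyridyl member, -0.06 e. Then I take C7, the hydrogen-bearing carbon. The charge on C7 at the transition state of the 3-pyridyl member, -0.23 e, is more positive than that at the transition state of the methoxy member, -0.37 e.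

Does the charge on C7 go along with the barrier in this pair?

In this pair the lower barrier in electronic energy above the separated molecules at ωB97M-V/def2-TZVP//B3LYP-D3(BJ)/def2-SVP in the gas phase goes with the less negative charge on C7 at the transition state.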